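The forecaster thought of one thing on seeing `N#C[C:1]1=[C:8](c2ccco2)[C@H:3]2O[C@@H:7]1[CH:5]=[CH:4]2>>N#C[C:1]#[C:8]c1ccco1.o1[cH:3][cH:4][cH:5][cH:7]1`: two single bonds breaking at once. I read the same drawing slowly. The left side is one molecule. The right side is two molecules: the cyanoalkyne `N#C[C:1]#[C:8]c1ccco1` and furan `[cH:5]1[cH:4][cH:3]o[cH:7]1`. C1 carries the cyano group. C8 carries the furyl ring. C1 and C8 share a double bond. C3 and C7 are the bridgeheads, and the oxygen links them. C4 sits on C3 and C5 sits on C7, with a double bond drawn between C4 and C5. C3 is tied to C8. C7 is tied to C1. I commit to the list: C3-C8 and C7-C1 break, and no bond forms. On the right, C1-C8 is drawn triple. The cyano group and the furyl ring stay where they are. The oxygen stays on C3 and C7 and ends up in the new furan ring.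

The forecaster reasoned that the return of the furan ring would pay for the step. It thought that the cyano group and the furyl ring would both stabilize the new triple bond. It concluded that the step should be exergonic. It expected this gain to keep the barrier down. The forecaster reasoned that the cyano group on C1 would polarize the nascent alkyne. It expected C3-C8 to stay the shorter bond at the transition state. It expected C7-C1 next to the cyano-bearing carbon to be the more broken one. It concluded that a downhill step with both bonds still bonding would have a central transition state.

That leaves me three questions: how high the barrier stands, how long the two bonds get, and how far they have come. Now the calculation.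

The step drawn here, read from left to right, is a retro-Diels-Alder loss of an alkyne from a 7-oxanorbornadiene to a furan.

The path has a single stage.

Before any energy I fix the convention: energies are given in free energy (harmonic, 1 atm) at M06-2X/def2-TZVP//B3LYP-D3(BJ)/def2-SVP in the gas phase and a barrier is counted from the minimum at the reactant end of the path, unless something else is named. I take the two ends of the path to begin with. The calculation has a reaction energy that comes to 5.8 kcal/mol in free energy (harmonic, 1 atm) between the minima at the two ends of the path at M06-2X/def2-TZVP//B3LYP-D3(BJ)/def2-SVP in the gas phase. At this level and between these two minima, the forecast that the step would be exergonic does not hold. Now the climb. It comes out as a 32.5 kcal/mol barrier in free energy (harmonic, 1 atm) above the minimum at the reactant end of the path at M06-2X/def2-TZVP//B3LYP-D3(BJ)/def2-SVP in the gas phase. The blind forecast of 28.0 kcal/mol for the barrier in free energy (harmonic, 1 atm) above the minimum at the reactant end of the path at M06-2X/def2-TZVP//B3LYP-D3(BJ)/def2-SVP in the gas phase turned out 4.5 kcal/mol too low.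

On to the geometry. I take the bond from the bridgehead to the furyl-bearing carbon. The optimised structures carry a C3-C8 distance of 1.56 Å at the reactant end of the path and a C3-C8 distance of 2.05 Å at the transition state. The forecast of 2.15 Å for C3-C8 turned out 0.10 Å too long, which counts as a hit.

Now the bond from the other bridgehead to the cyano-bearing carbon. Here the structures carry a C7-C1 distance of 1.56 Å at the reactant end of the path and a C7-C1 distance of 2.27 Å at the transition state. The forecast of 2.30 Å for C7-C1 turned out 0.03 Å too long, which counts as a hit. Side by side, C7-C1 at the transition state, 2.27 Å, is longer than C3-C8, 2.05 Å.

Next I ask how far the bonds have come. I need one convention for that: by bond order is meant the Wiberg bond order in the IAO basis, by charge the IAO charge, at B3LYP-D3(BJ)/def2-SVP. The two breaking bonds show a bond order of 0.44 for C3-C8 at the transition state and a bond order of 0.32 for C7-C1. The bond order of C7-C1 at the transition state, 0.32, is smaller than that of C3-C8, 0.44. Around them the computed structure has a bond order of 2.10 for C1-C8 at the transition state, a bond order of 1.27 for C3-C4 and a bond order of 1.32 for C5-C7. Beside these stands a bond order of 1.55 for C4-C5. Now I put the breaking bonds on a scale. C3-C8 stands at 54% of its change in bond order. C7-C1 stands at 66% of its change in bond order. On average the two breaking bonds stand at 60% of their change in bond order. The saddle point also has a synchronicity of 0.90 at the transition state. The blind forecast that the transition state would be central does not hold: the saddle point is late.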